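Which way round does `[O-][N+]#CBr` add to `C=C(C)Oc1ccccc1`: does its oxygen end up on the carbon that bears the phenoxy group, or on the methylene carbon?

It helps to begin with what the two paths share, and then to look for the one place where they part. Both start from the same two molecules, labelled here as `Br[C:8]#[N+:5][O-:9]` and `C[C:1](Oc1ccccc1)=[CH2:2]`. The small molecule is a chain: bromine on C8, then N5, then O9. As drawn, C8-N5 is a triple bond, N5 has a formal positive charge and O9 a formal negative one. The other molecule has a double bond between C1 and C2. C1 carries a methyl group and a phenoxy group, and C2 is the methylene carbon.

Each end of the chain has to find a carbon of the double bond, and there are two ways to pair them. On the substituted carbon at oxygen path, drawn as `Br[C:8]#[N+:5][O-:9].C[C:1](Oc1ccccc1)=[CH2:2]>>C[C@@:1]1(Oc2ccccc2)[O:9][N:5]=[C:8](Br)[CH2:2]1`, C8-C2 forms and O9-C1 forms, and the product is `C[C@]1(Oc2ccccc2)CC(Br)=NO1`. On the substituted carbon at carbon path, drawn as `Br[C:8]#[N+:5][O-:9].C[C:1](Oc1ccccc1)=[CH2:2]>>C[C@@:1]1(Oc2ccccc2)[C:8](Br)=[N:5][O:9][CH2:2]1`, C8-C1 forms and O9-C2 forms, and the product is `C[C@:1]1(Oc2ccccc2)[CH2:2][O:9][N:5]=[C:8]1Br`. Each name tells you which atom of the chain C1 takes as its new partner.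

Look closely at the two products. Both hold a ring of five atoms, made of O9, N5, C8, C1 and C2. C1-C2 drops to a single bond and C8-N5 to a double bond on either path, the bromine stays on C8, and N5 and O9 carry no formal charge any more. In the oxygen product, C1 holds O9, the methyl group and the phenoxy group, and C2 links C1 to C8. In the carbon product, C1 is bonded to C8 instead, and C2 links C1 to O9. The transition states share a shape as well: on each path the reacting atoms form a ring of five atoms.

That leaves three open questions. How far have the new bonds come at each transition state? How high is each barrier? And what sets the two transition states apart?

Take the new bonds now, and keep one convention in mind: charges are IAO charges and bond orders are Wiberg bond orders in the IAO basis, at B3LYP-D3(BJ)/def2-SVP. As for their position along the paths, the transition state is early in both paths. Looking at the pair of new bonds on each path, on average the two forming bonds stand at 19% of their change in bond order at the transition state of the substituted carbon at oxygen path. Turning to the rival pairing, on average the two forming bonds stand at 26% of their change in bond order at the transition state of the substituted carbon at carbon path.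

Now the heights. For these and for all that comes next, energies are given in electronic energy at ωB97M-V/def2-TZVP//B3LYP-D3(BJ)/def2-SVP in the gas phase and a barrier is counted from the separated molecules, unless something else is named. Setting the two transition states side by side, from the substituted carbon at carbon path to the substituted carbon at oxygen path the barrier in electronic energy above the separated molecules at ωB97M-V/def2-TZVP//B3LYP-D3(BJ)/def2-SVP in the gas phase goes down by 6.9 kcal/mol, from 15.9 kcal/mol to 9.0 kcal/mol. As the verdict on these two routes, the substituted carbon at oxygen path is favoured over the substituted carbon at carbon path, of the paths computed. Both products also lie at their own energies, and here the reaction energy in electronic energy between the separate, relaxed molecules of the two sides at ωB97M-V/def2-TZVP//B3LYP-D3(BJ)/def2-SVP in the gas phase on the substituted carbon at oxygen path, -62.5 kcal/mol, is lower than that on the substituted carbon at carbon path, -52.4 kcal/mol. A second pair of barriers stands beside the first: the barrier in electronic energy above the separated molecules at B3LYP-D3(BJ)/def2-SVP in the gas phase on the substituted carbon at carbon path, 9.0 kcal/mol, is higher than that on the substituted carbon at oxygen path, 2.7 kcal/mol.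

What differs in the transition states themselves? How evenly have the two new bonds formed? On that measure, the synchronicity at the transition state of the substituted carbon at oxygen path, 0.66, is smaller than that at the transition state of the substituted carbon at carbon path, 0.96.

Next, look at the atoms that are pairing up. For the oxygen pairing, the optimised structure has C8 with a charge of -0.12 e at the transition state of the substituted carbon at oxygen path, C1 with a charge of 0.25 e and C2 with a charge of -0.38 e. Its counterpart has C8 with a charge of -0.14 e at the transition state of the substituted carbon at carbon path, C1 with a charge of 0.20 e and C2 with a charge of -0.30 e.

The oxygen end of the chain remains, and there the charge on O9 at the transition state of the substituted carbon at carbon path, -0.30 e, is more positive than that at the transition state of the substituted carbon at oxygen path, -0.37 e. Does the charge on O9 at the transition state go along with the barrier here?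

In this pair the lower barrier in electronic energy above the separated molecules at ωB97M-V/def2-TZVP//B3LYP-D3(BJ)/def2-SVP in the gas phase goes with the more negative charge on O9 at the transition state.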